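Bonds to make in `CC(=O)/[CH:9]=[N+:7](/C)[O-:3].CCOC[C:1]#[CH:8]>>CCOC[C:1]1=[CH:8][C@@H:9](C(C)=O)[N:7](C)[O:3]1`: C9-C8 and O3-C1. Note to self: read the atoms off with care. C9 carries the acetyl group and is double-bonded to N7, which also carries a methyl group and O3. C8 is the terminal alkyne carbon, and C1 is the internal one, carrying the ethoxymethyl group. Nothing is drawn as breaking outright: C9-N7 drops to a single bond, and the triple bond C8-C1 ends up as a double bond. The formal charges on N7 and O3 are gone in the product, whose new ring has five members: O3, N7, C9, C8 and C1. The step drawn here, read from left to right, is a 1,3-dipolar cycloaddition of a nitrone to an alkyne. At the transition state the carbonyl group on C9 is s-trans, its oxygen on the side of its bond to C9 away from the double bond C9-N7.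

What needs settling: how high is this saddle point? What becomes of that height when the kind of energy changes, and when the level changes on the same geometries? Where does the step end up?

Unless something else is named, barriers are counted from the separated molecules and given in electronic energy, in the gas phase, at ωB97M-V/def2-TZVP//B3LYP-D3(BJ)/def2-SVP. The saddle point stands at an 11.4 kcal/mol barrier above the separated molecules, in electronic energy at ωB97M-V/def2-TZVP//B3LYP-D3(BJ)/def2-SVP in the gas phase.

Now the kinds of energy, one at a time. Zero-point energy is the vibrational energy a molecule keeps even in its lowest vibrational state. Including it, the calculation places the saddle point at a 12.2 kcal/mol barrier above the separated molecules, in electronic energy with zero-point energy at ωB97M-V/def2-TZVP//B3LYP-D3(BJ)/def2-SVP in the gas phase. Enthalpy comes next, with an 11.8 kcal/mol barrier above the separated molecules, in enthalpy at ωB97M-V/def2-TZVP//B3LYP-D3(BJ)/def2-SVP in the gas phase. The harmonic treatment of free energy gives a 25.0 kcal/mol barrier above the separated molecules, in free energy (harmonic, 1 atm) at ωB97M-V/def2-TZVP//B3LYP-D3(BJ)/def2-SVP in the gas phase. Treating the low modes after Grimme gives a 25.9 kcal/mol barrier above the separated molecules, in free energy (low modes after Grimme, 1 atm) at ωB97M-V/def2-TZVP//B3LYP-D3(BJ)/def2-SVP in the gas phase. Moving the standard state gives a 23.1 kcal/mol barrier above the separated molecules, in free energy (harmonic, 1 M) at ωB97M-V/def2-TZVP//B3LYP-D3(BJ)/def2-SVP in the gas phase for the harmonic treatment. The Grimme treatment then comes to a 24.0 kcal/mol barrier above the separated molecules, in free energy (low modes after Grimme, 1 M) at ωB97M-V/def2-TZVP//B3LYP-D3(BJ)/def2-SVP in the gas phase.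

Now the level, on unchanged geometries. On the geometries optimised at B3LYP-D3(BJ)/def2-SVP, the saddle point's and those of the minima on both sides, the barrier in electronic energy above the separated molecules in the gas phase comes to 7.4 kcal/mol at B3LYP-D3(BJ)/def2-SVP, 10.8 kcal/mol at M06-2X/6-311+G(d,p), 6.0 kcal/mol at PBE0-D3(BJ)/def2-SVP and 11.4 kcal/mol at ωB97M-V/def2-TZVP. Two offsets are worth keeping for later: with B3LYP-D3(BJ)/def2-SVP as the reference, M06-2X/6-311+G(d,p)//B3LYP-D3(BJ)/def2-SVP gives a barrier, counted from the separated molecules, that is 3.4 kcal/mol higher, in electronic energy in the gas phase, and with B3LYP-D3(BJ)/def2-SVP as the reference, PBE0-D3(BJ)/def2-SVP//B3LYP-D3(BJ)/def2-SVP gives a barrier, counted from the separated molecules, that is 1.4 kcal/mol lower, in electronic energy in the gas phase.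

Last, where the step leads. The step closes with a reaction energy that comes to -46.7 kcal/mol between the minima at the two ends of the path, in electronic energy at ωB97M-V/def2-TZVP//B3LYP-D3(BJ)/def2-SVP in the gas phase. The path also shows a reaction energy that comes to -42.2 kcal/mol between the minima at the two ends of the path, in electronic energy at B3LYP-D3(BJ)/def2-SVP in the gas phase.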